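`C[SiH:2](C)[O:9]/[CH:1]=[CH:4]\[CH:6]=[N:7]\C1CC1>>C[SiH:2](C)[N:7](C1CC1)/[CH:6]=[CH:4]\[CH:1]=[O:9]`

`C[SiH:2](C)[O:9]/[CH:1]=[CH:4]\[CH:6]=[N:7]\C(F)F>>C[SiH:2](C)[N:7](C(F)F)/[CH:6]=[CH:4]\[CH:1]=[O:9]`

The two reactions drawn here belong to one class: read from left to right, each is a 1,5-shift of a silyl group from oxygen to nitrogen.

One thing differs between the two structures, and it's easy to state: the group on N7, a cyclopropyl group in the cyclopropyl member and a difluoromethyl group in the difluoromethyl member. The cyclopropyl group is a ring of three carbons. The difluoromethyl group is a single carbon bearing two fluorines and one hydrogen. Apart from that group, the two reactants are drawn alike. Each is an open chain running O9, C1, C4, C6, N7, with double bonds at C4-C1 and N7-C6 and a dimethylsilyl group on O9. Si2 bears two methyl groups and one hydrogen. In both members, N7-Si2 forms and O9-Si2 breaks, so the silyl group ends up at the other end of the chain. C1-O9 rises to a double bond, C6-C4 rises to a double bond, N7-C6 drops to a single bond and C4-C1 drops to a single bond. The changed group sits directly on N7, an atom that gains a bond, and its own bonds are drawn alike on both sides. Each product is an aldehyde, with C1 as its carbonyl carbon and O9 as its oxygen. N7 in each product bears Si2, C6 and the changed group.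

All barriers here are electronic energies in the gas phase; gaps of 1.0 kcal/mol or less are left uncalled; the geometries come from B3LYP-D3(BJ)/def2-SVP for both levels; both members' barriers are counted from the reactant at its lowest located minimum.

At M06-2X/def2-TZVP one finds a barrier of 9.7 kcal/mol for the cyclopropyl member and of 7.4 kcal/mol for the difluoromethyl member; the difluoromethyl member's is the lower by 2.3 kcal/mol.

The cyclopropyl member's barrier stands at 8.0 kcal/mol and the difluoromethyl member's at 6.1 kcal/mol at ωB97M-V/def2-TZVP; the gap is 1.9 kcal/mol, and the lower barrier is the difluoromethyl member's.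

Between M06-2X/def2-TZVP and ωB97M-V/def2-TZVP the two barriers move by -1.7 kcal/mol (the cyclopropyl member) and -1.3 kcal/mol (the difluoromethyl member); taken as the difluoromethyl member's barrier less the cyclopropyl member's, the gap is -2.3 kcal/mol at M06-2X/def2-TZVP and -1.9 kcal/mol at ωB97M-V/def2-TZVP, a move of 0.4 kcal/mol.

Taking the counted pairs of the class together, 72 pairs of 62 reactions, the same change of level moves a barrier by 1.3 kcal/mol in the median and a pair's gap by 0.4 kcal/mol, sizes without sign; eight of ten gaps move by 0.7 kcal/mol or less; 51 of the pairs have a gap that is called at M06-2X/def2-TZVP: at ωB97M-V/def2-TZVP the order is kept in 50 of these, turned round in none and too close to call in 1; this pair is among those counted.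

Turning to a further pair of the class, the gap at ωB97M-V/def2-TZVP is usually found within 0.7 kcal/mol of the gap at M06-2X/def2-TZVP; a single barrier is another matter: its median move, 1.3 kcal/mol, is at least twice the gap's, 0.4 kcal/mol; how true either level is lies outside these numbers.

With 0.4 kcal/mol, the move of this pair's gap lies within the allowance of 0.7 kcal/mol; the pair's order holds: the difluoromethyl member has the lower barrier at M06-2X/def2-TZVP and at ωB97M-V/def2-TZVP.

How often such an estimate holds was counted on some computed cases of the class; for further cases it may hold less often.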